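The drawing `C1CC1[C:1]#[N+:3][O-:7].COC(=O)[C:4]#[C:5]C(F)(F)F>>COC(=O)[c:4]1[o:7][n:3][c:1](C2CC2)[c:5]1C(F)(F)F` carries three groups next to the reacting atoms: a cyclopropyl ring on C1, an ester group on C4 and a trifluoromethyl group on C5. As drawn, from left to right, this step is a 1,3-dipolar cycloaddition of a nitrile oxide to an alkyne. Partner A is `[O-:7][N+:3]#[C:1]C1CC1`, which bears C1, N3 and O7, and partner B is `COC(=O)[C:4]#[C:5]C(F)(F)F`, which bears C4 and C5. In partner A, C1-N3 is drawn as a triple bond, N3 bears the positive formal charge and O7 the negative one. In partner B, C5-C4 is drawn as a triple bond between the two substituted carbons. Two bonds form, C1-C5 and O7-C4. The product is drawn with a five-membered ring that keeps all three groups.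

The forecaster reasoned that the ester and the trifluoromethyl group would lower the empty orbital of the triple bond. It reasoned that the cyclopropyl ring would raise the filled orbital of the dipole and narrow the gap further. The forecaster argued that the count from the separated molecules should add the entropic penalty of bringing two molecules together. The forecaster expected the two new bonds to form out of step. It reasoned that the alkyne carbon remote from the carbonyl would carry the larger coefficient in the empty orbital. The carbon end of the dipole should then reach toward that carbon, C5. C1-C5 should therefore be the shorter and more developed bond, and O7-C4 should trail it.

Now the saddle point. The optimised structure has 2.23 Å for C1-C5 and 2.31 Å for O7-C4 at the transition state. For the carbon-carbon contact, the forecast of 2.20 Å for C1-C5 proved 0.03 Å too short, which counts as a hit. The forecast of 2.50 Å for O7-C4 proved 0.19 Å too long. The path ends with C1-C5 measuring 1.44 Å at the product end of the path and O7-C4 measuring 1.34 Å.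

How far has each bond come? By bond order is meant the Wiberg bond order in the IAO basis, by charge the IAO charge, at B3LYP-D3(BJ)/def2-SVP. The bond order of C1-C5 at the transition state, 0.25, is larger than that of O7-C4, 0.19. C1-C5 has covered 21% of the way to its product bond order at the transition state, and O7-C4 has covered 16% of the way to its product bond order. The blind forecast that C1-C5 would be further along than O7-C4 at the transition state does not hold: at the transition state, C1-C5 and O7-C4 are about equally far along. The two forming bonds have made 18% of their change in bond order on average at the transition state, and this is an early transition state. The bonds already present in the partners stand at a bond order of 1.43 for N3-O7 at the transition state, a bond order of 2.11 for C1-N3 and a bond order of 2.50 for C5-C4. The path runs in one stage.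

Which partner gives electrons on the way to this point? Partner A has given up 0.12 e of charge at the transition state, and partner B has taken up 0.12 e of charge at the transition state.

How high is the climb, and where does the step end? The level is ωB97M-V/def2-TZVP//B3LYP-D3(BJ)/def2-SVP in the gas phase, the energies are given in free energy (harmonic, 1 atm) and a barrier is counted from the separated molecules, unless something else is named. The calculation finds a barrier of 22.7 kcal/mol at ωB97M-V/def2-TZVP//B3LYP-D3(BJ)/def2-SVP in the gas phase, in free energy (harmonic, 1 atm), above the separated molecules. The blind forecast of 21.0 kcal/mol for the barrier in free energy (harmonic, 1 atm) above the separated molecules at ωB97M-V/def2-TZVP//B3LYP-D3(BJ)/def2-SVP in the gas phase proved 1.7 kcal/mol too low, which counts as a hit. The step closes with a -69.5 kcal/mol reaction energy at ωB97M-V/def2-TZVP//B3LYP-D3(BJ)/def2-SVP in the gas phase, in free energy (harmonic, 1 atm), between the separate, relaxed molecules of the two sides.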